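`COC(OC)[CH2:8][OH:9].C[C:6](C(F)(F)F)=[O:1]>>COC(OC)[CH:8]=[O:9].C[C@H:6](C(F)(F)F)[OH:1]`

`C1CC1[CH2:8][OH:9].C[C:6](C(F)(F)F)=[O:1]>>C1CC1[CH:8]=[O:9].C[C@H:6](C(F)(F)F)[OH:1]`

As drawn, from left to right, either reaction is an uncatalysed transfer of two hydrogens from an alcohol to a carbonyl group.

The single change between the two structures is the group on C8: the dimethoxymethyl member carries there a carbon with two methoxy groups and one hydrogen, the cyclopropyl member a cyclopropyl group. The cyclopropyl group is a ring of three carbon atoms. Either group is bonded directly to C8, an atom that gives up a bond in the reaction, and its own atoms take no part in the bonds that change. Each alcohol is primary: C8 bears that group, H8, a further hydrogen and the hydroxyl oxygen O9, which holds H9. The partner in both members is one ketone, whose carbonyl carbon C6 bears a methyl group and a trifluoromethyl group and is double-bonded to O1. Two bonds break and two form. H8-C8 breaks and H8-C6 forms, so H8 passes from carbon to carbon; O9-H9 breaks and H9-O1 forms, so H9 passes from oxygen to oxygen. C8-O9 rises to a double bond, and C6-O1 drops to a single bond. The products in each member are an aldehyde with C8 as its carbonyl carbon, still bearing the varied group, and one secondary alcohol, drawn with a defined configuration at C6, which bears the methyl group, the trifluoromethyl group, the former H8 and the hydroxyl oxygen O1.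

No structure is optimised anew for the other kind of energy: geometries and harmonic frequencies are those of B3LYP-D3(BJ)/def2-SVP; gaps of 1.0 kcal/mol or less are left uncalled; either member's barrier starts from the separated molecules; the level and the medium stay the same throughout: B3LYP-D3(BJ)/def2-SVP, in the gas phase; a free energy here means 298.15 K and an ideal gas at 1 atm for every molecule; two freely moving molecules have become one body at the saddle point, which trades translation and rotation for vibration, and the free energy counts this trade where the electronic energy does not.

The dimethoxymethyl member comes to a barrier of 18.8 kcal/mol in electronic energy, the cyclopropyl member to one of 15.7 kcal/mol: the two lie 3.1 kcal/mol apart, and the cyclopropyl member has the lower barrier.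

In free energy one finds a barrier of 29.3 kcal/mol for the dimethoxymethyl member and of 26.1 kcal/mol for the cyclopropyl member; between the two lies a gap of 3.2 kcal/mol, the cyclopropyl member being the lower.

Between electronic energy and free energy the two barriers move by +10.5 kcal/mol (the dimethoxymethyl member) and +10.4 kcal/mol (the cyclopropyl member); taken as the cyclopropyl member's barrier less the dimethoxymethyl member's, the gap is -3.1 kcal/mol in electronic energy and -3.2 kcal/mol in free energy, a move of 0.1 kcal/mol.

For the 250 pairs counted in this class, which 226 reactions make up, a single barrier moves by a median of 9.8 kcal/mol, the gap of a pair by a median of 0.5 kcal/mol, signs left aside; eight of ten gaps stay within 0.9 kcal/mol; among the 136 pairs with a called gap in electronic energy the order is the same in free energy for 110, the other way round for none and too close to call for 26; the count takes in this pair too.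

With a further pair of the class in view, the gap in electronic energy carries over to free energy as it is, within 0.9 kcal/mol in eight cases of ten; against a gap's 0.5 kcal/mol, a barrier's own median move is 9.8 kcal/mol: twice as much or more; these numbers leave aside how near the harmonic treatment comes to the truth.

The gap of this pair moves by 0.1 kcal/mol, which lies within the 0.9 kcal/mol that covers eight cases of ten; the pair's order holds: the cyclopropyl member has the lower barrier in electronic energy and in free energy.

How often such an estimate holds was counted on some computed cases of the class; for further cases it may hold less often.

Outside that comparison, on the same geometries, the more reliable ωB97M-V/def2-TZVP gives electronic barriers of 28.8 kcal/mol for the dimethoxymethyl member and 25.5 kcal/mol for the cyclopropyl member.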